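What sits at the reacting atoms? The drawing answers: `[CH3:4][OH:8].FC(F)[C:9](C1CCCC1)=[O:5]>>[CH2:4]=[O:8].FC(F)[C@@H:9](C1CCCC1)[OH:5]`. C9 bears a difluoromethyl group, a cyclopentyl ring and O5. C4 bears O8 and its hydrogens, H4 among them, and O8 carries H8. On the right, the former H4 stands on C9 and the former H8 stands on O5. Read off the two sides, H4-C9 forms, H8-O5 forms, H4-C4 breaks, O8-H8 breaks, C4-O8 rises to a double bond, and C9-O5 drops to a single bond. As drawn, from left to right, this step is an uncatalysed transfer of two hydrogens from an alcohol to a carbonyl group.

What should this change cost, judged from the structures alone? The forecaster reasoned that the cost would lie in stretching a carbon-hydrogen bond and an oxygen-hydrogen bond at once while the new bonds were only partly made. The forecaster expected the difluoromethyl group to make C9 more electrophilic and O5 less basic; it reasoned that the net effect would be a slight lowering of the barrier. It thought the cyclopentyl group would change the electronics very little. For the reaction energy, the forecaster reasoned that two alkyl groups stabilised the ketone carbonyl, so the step as drawn should be uphill. It expected the difluoromethyl group to offset part of this.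

A sceptic asks first what any such number refers to: barriers are counted from the separated molecules; unless something else is named they are given in electronic energy, in the gas phase, at ωB97M-V/def2-TZVP//B3LYP-D3(BJ)/def2-SVP. On that footing, the calculation finds a barrier in electronic energy above the separated molecules at ωB97M-V/def2-TZVP//B3LYP-D3(BJ)/def2-SVP in the gas phase that comes to 29.8 kcal/mol. As to the height of the climb, the blind forecast of 41.0 kcal/mol for the barrier in electronic energy above the separated molecules at ωB97M-V/def2-TZVP//B3LYP-D3(BJ)/def2-SVP in the gas phase came out 11.2 kcal/mol too high.

But is a bare electronic energy the quantity to quote? Adding the zero-point term leaves a barrier in electronic energy with zero-point energy above the separated molecules at ωB97M-V/def2-TZVP//B3LYP-D3(BJ)/def2-SVP in the gas phase that comes to 27.2 kcal/mol. The enthalpy of activation is the enthalpy of the saddle point minus that of the separated molecules, with zero-point, thermal and pressure-volume terms included. For that kind of energy, the saddle point stands at a barrier in enthalpy above the separated molecules at ωB97M-V/def2-TZVP//B3LYP-D3(BJ)/def2-SVP in the gas phase that comes to 26.1 kcal/mol.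

What happens once free energy is asked for? The harmonic treatment yields a barrier in free energy (harmonic, 1 atm) above the separated molecules at ωB97M-V/def2-TZVP//B3LYP-D3(BJ)/def2-SVP in the gas phase that comes to 39.9 kcal/mol. Can the harmonic handling of the low modes be trusted? With those modes after Grimme, the calculation arrives at a barrier in free energy (low modes after Grimme, 1 atm) above the separated molecules at ωB97M-V/def2-TZVP//B3LYP-D3(BJ)/def2-SVP in the gas phase that comes to 39.8 kcal/mol. And what of the standard state? The molar state brings a barrier in free energy (harmonic, 1 M) above the separated molecules at ωB97M-V/def2-TZVP//B3LYP-D3(BJ)/def2-SVP in the gas phase that comes to 38.0 kcal/mol. In that same state, the low modes after Grimme bring a barrier in free energy (low modes after Grimme, 1 M) above the separated molecules at ωB97M-V/def2-TZVP//B3LYP-D3(BJ)/def2-SVP in the gas phase that comes to 37.9 kcal/mol.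

Where does the step lead? The geometry level reports a reaction energy in electronic energy between the minima at the two ends of the path at B3LYP-D3(BJ)/def2-SVP in the gas phase that comes to 6.3 kcal/mol. The path also has a reaction energy in electronic energy between the minima at the two ends of the path at ωB97M-V/def2-TZVP//B3LYP-D3(BJ)/def2-SVP in the gas phase that comes to 4.6 kcal/mol. The free molecules have a reaction energy in electronic energy between the separate, relaxed molecules of the two sides at ωB97M-V/def2-TZVP//B3LYP-D3(BJ)/def2-SVP in the gas phase that comes to 3.1 kcal/mol. The blind forecast of 4.0 kcal/mol for the reaction energy in electronic energy between the separate, relaxed molecules of the two sides at ωB97M-V/def2-TZVP//B3LYP-D3(BJ)/def2-SVP in the gas phase came out 0.9 kcal/mol too high, which counts as a hit.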